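`C[CH2:5]C.C[C-:7]=[N+:6]=[N:9]O`

C5-C7, N9-H5, C5-H5 and N9-N6 are the bonds to make and break in `C[CH2:5]C.C[C-:7]=[N+:6]=[N:9]O>>C/[C:7](=[N:6]/[NH:9]O)[CH:5](C)C`. The bonds that change in this step: a carbon-carbon bond forms, a hydrogen-nitrogen bond forms, a carbon-hydrogen bond breaks and a nitrogen-nitrogen double bond becomes a single bond; the members of its class, steps that start from two molecules, drawn from a public data set and recomputed here, share this pattern. Of a structure only the changing bonds, and which of them have an atom in common, decide on membership; 9 non-hydrogen atoms is the largest member's size.

One partner is propane, `C[CH2:5]C`. C5 is its central carbon, and it carries two methyl groups, H5 and one further hydrogen. The other partner, `C[C-:7]=[N+:6]=[N:9]O`, is an open chain in which two double bonds join C7 to N6 and N6 to N9. C7 carries a methyl group and a formal negative charge. N6 carries a formal positive charge and has only C7 and N9 as neighbours. N9 carries a hydroxyl group.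

Two atoms of propane react here, C5 and H5, and the other partner takes them up at opposite ends of its chain: C5 goes to C7 and H5 goes to N9. C5-H5 breaks and N9-N6 drops to a single bond. The product is `C/[C:7](=[N:6]/[NH:9]O)[CH:5](C)C`. New in it are C5-C7 and N9-H5. C7 now bears an isopropyl group through C5, N9 now bears the former H5 beside its hydroxyl group, and the two formal charges are gone.

Electronic energies in the gas phase, barriers from the separated molecules; both levels on geometries from B3LYP-D3(BJ)/def2-SVP. This step's barrier is 37.5 kcal/mol at B3LYP-D3(BJ)/def2-SVP and 40.5 kcal/mol at ωB97M-V/def2-TZVP: it moves by +3.0 kcal/mol. In its class, 44 steps computed alike, the same change comes to +2.3 kcal/mol in the median and to between +0.8 kcal/mol and +4.4 kcal/mol in eight of ten: this step lies inside that span. What carries over to a next step computed alike is the barrier at B3LYP-D3(BJ)/def2-SVP plus the class's median, with an allowance of 2.1 kcal/mol, as an estimate of the barrier at ωB97M-V/def2-TZVP: it held in eight of ten or more of these steps. Taken as it is, this step's barrier at B3LYP-D3(BJ)/def2-SVP misses the one at ωB97M-V/def2-TZVP by 3.0 kcal/mol; once the median is added the distance is 0.7 kcal/mol (the sum: 39.8 kcal/mol): within the allowance. This step belongs to the 44 steps counted.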